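Look for the bonds to be made and broken, by their atom labels, in `CC(=O)[N-:1][N+:9](C)=[CH2:8].COC[C:7]#[CH:3]>>COC[C:7]1=[CH:3][N:1](C(C)=O)[N:9](C)[CH2:8]1`. The step drawn here, read from left to right, is a 1,3-dipolar cycloaddition of an azomethine imine to an alkyne.

What are the two molecules? One, `CC(=O)[N-:1][N+:9](C)=[CH2:8]`, has a negative charge on N1, which also carries an acetyl group. N1 is bonded to N9, which has a positive charge, a methyl group and a double bond to the methylene carbon C8. The other, `COC[C:7]#[CH:3]`, is an alkyne: C3 carries one hydrogen and C7 carries a methoxymethyl group. Which bonds are new? Two bonds form: C8-C7 joins the methylene carbon to the alkyne carbon with the substituent, and N1-C3 joins the acetylated nitrogen to the alkyne carbon with the hydrogen. The drawing marks none that breaks. C8-N9 drops to a single bond, and C7-C3, a triple bond in the alkyne, is a double bond in the product. What do you get? The product, `COC[C:7]1=[CH:3][N:1](C(C)=O)[N:9](C)[CH2:8]1`, is a five-membered ring of N1, N9, C8, C7 and C3, with both nitrogens neutral.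

The zero of every barrier is the separated molecules; no structure was relaxed in a solvent model: each such model acts on the gas-phase geometries as they are; every barrier here is an electronic energy at B3LYP-D3(BJ)/def2-SVP. This step's barrier is 5.5 kcal/mol in the gas phase and 6.7 kcal/mol in a conductor-like polarizable continuum model of toluene; that makes a shift of +1.2 kcal/mol. Among the steps counted for the class, 187 in all, this change of medium moves the barrier by +1.7 kcal/mol in the median; +1.0 kcal/mol to +3.0 kcal/mol covers eight of ten steps; this step, itself counted, lies within that span. If a further step of this class is in question, the barrier in the gas phase plus 1.7 kcal/mol serves as the estimate of the one in the conductor-like model of toluene, the margin being 1.3 kcal/mol, the farthest that the span runs from its median; no error of a continuum model is in that margin, only the spread of the shift; with 1.3 kcal/mol of margin on 1.7 kcal/mol, eight cases of ten share the sign of the shift, while its size runs from +1.0 kcal/mol to +3.0 kcal/mol. On the present step 5.5 kcal/mol plus 1.7 kcal/mol comes out at 7.2 kcal/mol; in the conductor-like model of toluene the calculation finds 6.7 kcal/mol; the gap, 0.5 kcal/mol, lies inside the margin; with nothing added the gap would be 1.2 kcal/mol.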